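The question is which bonds change between which atoms in this step, what barrier the calculation gives for it, and what allowance applies to a next step of its class.

In `COC[N:2]=[N+:5]=[N-:1].C[C:9]#[C:6]Br>>COC[n:2]1[n:5][n:1][c:9](C)[c:6]1Br`, a methoxymethyl group sits on N2 at one end of the azide chain, N1 at the other end carries no substituent, a bromine atom sits on C6 of the alkyne, and a methyl group sits on C9.

The step drawn here, read from left to right, is a 1,3-dipolar cycloaddition of an azide to an alkyne.

The azide is a chain of three nitrogens, N2, N5 and N1, with a formal positive charge drawn on N5 and a formal negative charge drawn on N1. N2 is joined to a methylene carbon, that carbon to an ether oxygen, and that oxygen to a methyl group. The alkyne has a triple bond between C6 and C9, and each of these two carbons bears one substituent, so neither bears hydrogen. Two bonds form: N2-C6 joins the substituted end of the azide to the carbon with bromine, and N1-C9 joins the unsubstituted end to the carbon with the methyl group. No bond breaks as drawn: N2-N5, N5-N1 and C6-C9 all remain as links between the same atoms. The bonds to bromine, to the methyl group on C9 and to the methoxymethyl group stay as drawn. At the transition state, N2, N5, N1, C9 and C6 are a ring of five reacting atoms. The product is a triazole, with a new five-membered ring of three nitrogens and two carbons.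

Electronic energies in the gas phase, barriers from the separated molecules; both levels on geometries from B3LYP-D3(BJ)/def2-SVP. From B3LYP-D3(BJ)/def2-SVP to ωB97M-V/def2-TZVP this step's barrier goes from 14.3 kcal/mol to 19.9 kcal/mol: by +5.6 kcal/mol. Eight of ten of the 125 steps of its class computed alike show a move between +5.1 kcal/mol and +6.7 kcal/mol, with a median of +5.8 kcal/mol: this step lies inside that span. For a next step of this class computed alike: add the class's median to the barrier at B3LYP-D3(BJ)/def2-SVP and allow for 0.9 kcal/mol: so near the sum came to the barrier at ωB97M-V/def2-TZVP in eight of ten or more of these steps. Tried on this step: 20.1 kcal/mol expected, 19.9 kcal/mol found at ωB97M-V/def2-TZVP: off by 0.2 kcal/mol, inside the allowance.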